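Notes to self: read the drawing before touching any energy. In `COC(=O)[c:7]1[n:1][n:6][cH:10][n:2][n:3]1` the ring carbon C7 carries the ester group, while the opposite ring carbon, C10, carries only hydrogen. Nitrogens fill the rest of the six-membered ring, N1 and N3 on C7, N6 and N2 on C10. In `C[C:8]#[C:11]CO` the triple bond joins C8, which bears a methyl group, to C11, which bears a hydroxymethyl group.

The reaction as drawn: `COC(=O)[c:7]1[n:1][n:6][cH:10][n:2][n:3]1.C[C:8]#[C:11]CO>>COC(=O)[C@@:7]12[N:1]=[N:6][C@@H:10]([N:2]=[N:3]1)[C:8](C)=[C:11]2CO`

As drawn, from left to right, this step is a Diels-Alder reaction of an azine with an alkyne.

Two bonds form, C7-C11 and C10-C8. N1-N6 rises to a double bond, N3-N2 rises to a double bond, C8-C11 drops from a triple to a double bond, and C7-N3, C7-N1, C10-N2 and C10-N6 drop to single bonds.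

From these structures the forecaster expected both new bonds to form through a single transition state, so the path should run in one stage. Reasoning that the ester should drain electron density from C7, the forecaster mistook C7 for the more electrophilic end of the ring, though such an acceptor makes the far carbon, C10, the more electrophilic one. The forecaster reasoned that the methyl on C8 would push density toward C11, and that C11 should hold the larger share of the alkyne's highest occupied orbital. On those premises the best matched pair would be C7 with C11, and the forecaster expected C7-C11 to change before C10-C8. The forecaster judged the ring with its ester reactive and the simple alkyne a poor partner, and it guessed a barrier from those two pulls. The forecaster assumed intermediate bond lengths at the transition state, so that transition state should be central.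

Now the path. What follows is electronic energy at B3LYP-D3(BJ)/def2-SVP in the gas phase, with each barrier counted from the complex of the two partners, wherever nothing else is named. By bond order is meant the Wiberg bond order in the IAO basis, by charge the IAO charge.

The atoms to watch are C7, C11, C10 and C8. 3% of the way along the stretch of the path in which the bonds change, the electronic energy at B3LYP-D3(BJ)/def2-SVP in the gas phase lies 13.5 kcal/mol above the complex of the two partners; C7-C11 measures 2.72 Å (bond order 0.05), C10-C8 measures 2.60 Å (0.06).

Where does the transition state lie? The transition state lies at 40% of the stretch of the path in which the bonds change. The blind forecast that the transition state would be central does not hold: at the transition state the two forming bonds stand, on average, at 30% of their change in bond order; under 40% counts as early and over 60% as late, so it is early; the per cent of the stretch measures something else, the place on the way.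

And the overall shape: the blind forecast that the path would run in one stage holds: the path runs in one stage. As for the sequence of C7-C11 and C10-C8, the forecast that C7-C11 would change before C10-C8 along the path has the numbers leaning against it: they put C10-C8 ahead, though not by enough on every measure for a firm call.

How high is the climb? The calculation gives a 23.8 kcal/mol barrier at ωB97M-V/def2-TZVP//B3LYP-D3(BJ)/def2-SVP in the gas phase, in electronic energy, above the complex of the two partners. Beside it stands a 21.8 kcal/mol barrier at B3LYP-D3(BJ)/def2-SVP in the gas phase, in electronic energy, above the complex of the two partners. The blind forecast of 22.0 kcal/mol for the barrier in electronic energy above the complex of the two partners at B3LYP-D3(BJ)/def2-SVP in the gas phase turned out 0.2 kcal/mol too high, which counts as a hit.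

Back to C7-C11 and C10-C8 once more. 73% of the way along the stretch of the path in which the bonds change, the electronic energy at B3LYP-D3(BJ)/def2-SVP in the gas phase lies 2.2 kcal/mol above the complex of the two partners; C7-C11 measures 1.97 Å (bond order 0.66), C10-C8 measures 1.68 Å (0.83). From the point at 73% of that stretch the energy has 32.5 kcal/mol yet to fall to the minimum at the product end of the path. The step carries a reaction energy of -30.3 kcal/mol at B3LYP-D3(BJ)/def2-SVP in the gas phase, in electronic energy, between the minima at the two ends of the path.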